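Student: If I quote a barrier for this cycloaddition, how much does the number depend on the level I name?

Tutor: Start from the two molecules as drawn. In `C1CC1[C:3]#[N+:9][O-:8]` the carbon C3 carries a cyclopropyl ring and is triply bonded to N9, which bears the formal positive charge; O8 at the end bears the negative one. In `O=C[C:7](Cl)=[CH2:5]` the alkene carbon C7 holds both a chlorine atom and an aldehyde group, while C5 is a plain methylene end. The product `O=C[C@@:7]1(Cl)[C:3](C2CC2)=[N:9][O:8][CH2:5]1` tells which atoms meet. C3-C7 forms and O8-C5 forms, so a five-membered heterocycle closes. In the drawing, C3-N9 drops to a double bond and C7-C5 drops to a single bond. C7 ends up as a stereocentre with four different neighbours. At the saddle point the reacting atoms form a ring of five atoms, and the aldehyde carbonyl group is s-cis to the reacting C7-C5 double bond.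

Now the convention, stated once: energies are given in electronic energy at B3LYP-D3(BJ)/def2-SVP in the gas phase, unless something else is named, and a barrier is counted from the separated molecules. The saddle point and the minima on both sides were optimised at B3LYP-D3(BJ)/def2-SVP, and every other level is a single point on those structures.

What does each change of level do to the barrier? Keeping the same functional name with the other basis set, set against B3LYP-D3(BJ)/def2-SVP, B3LYP-D3(BJ)/6-31G(d)//B3LYP-D3(BJ)/def2-SVP lowers the barrier, counted from the separated molecules, by 1.5 kcal/mol, both in electronic energy in the gas phase. Next in line, set against B3LYP-D3(BJ)/def2-SVP, M06-2X/def2-TZVP//B3LYP-D3(BJ)/def2-SVP raises the barrier, counted from the separated molecules, by 7.0 kcal/mol, both in electronic energy in the gas phase. For the third family, set against B3LYP-D3(BJ)/def2-SVP, ωB97X-D/6-311+G(d,p)//B3LYP-D3(BJ)/def2-SVP raises the barrier, counted from the separated molecules, by 5.0 kcal/mol, both in electronic energy in the gas phase. With the other basis set of that family, set against B3LYP-D3(BJ)/def2-SVP, ωB97X-D/def2-TZVP//B3LYP-D3(BJ)/def2-SVP raises the barrier, counted from the separated molecules, by 7.1 kcal/mol, both in electronic energy in the gas phase.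

How high, then, is the barrier at each level? In the same order, keeping the structures of the saddle point and of the minima on both sides as B3LYP-D3(BJ)/def2-SVP gave them, the barrier in electronic energy above the separated molecules in the gas phase is 6.2 kcal/mol at B3LYP-D3(BJ)/def2-SVP, 4.6 kcal/mol at B3LYP-D3(BJ)/6-31G(d), 13.1 kcal/mol at M06-2X/def2-TZVP, 11.2 kcal/mol at ωB97X-D/6-311+G(d,p) and 13.3 kcal/mol at ωB97X-D/def2-TZVP.

And how much energy separates the two sides? At the level of the geometries the calculation finds a reaction energy of -40.5 kcal/mol in electronic energy between the separate, relaxed molecules of the two sides at B3LYP-D3(BJ)/def2-SVP in the gas phase. With the other basis set there is a reaction energy of -43.2 kcal/mol in electronic energy between the separate, relaxed molecules of the two sides at B3LYP-D3(BJ)/6-31G(d)//B3LYP-D3(BJ)/def2-SVP in the gas phase. Then comes a reaction energy of -41.9 kcal/mol in electronic energy between the separate, relaxed molecules of the two sides at M06-2X/def2-TZVP//B3LYP-D3(BJ)/def2-SVP in the gas phase. The third family has a reaction energy of -43.2 kcal/mol in electronic energy between the separate, relaxed molecules of the two sides at ωB97X-D/6-311+G(d,p)//B3LYP-D3(BJ)/def2-SVP in the gas phase. The series closes with a reaction energy of -41.1 kcal/mol in electronic energy between the separate, relaxed molecules of the two sides at ωB97X-D/def2-TZVP//B3LYP-D3(BJ)/def2-SVP in the gas phase.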